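`O=[N+]([O-])c1cccc([N:6]=[N+:7]=[N-:5])c1.C1[CH:4]=[CH:8]1`

The ring in which the bonds change has five atoms at the saddle point, N6, N7, N5, C8 and C4, in the reaction `O=[N+]([O-])c1cccc([N:6]=[N+:7]=[N-:5])c1.C1[CH:4]=[CH:8]1>>O=[N+]([O-])c1cccc([N:6]2[N:7]=[N:5][C@H:8]3C[C@@H:4]23)c1`. The step drawn here, read from left to right, is a 1,3-dipolar cycloaddition of an azide to an alkene. One molecule is an aryl azide: a benzene ring carries a nitro group and the azide chain in a meta relationship. The chain is linked to the benzene ring through N6, N7 stands in its middle, and N5 is its end. As drawn, N7 bears a formal positive charge, N5 a formal negative charge, and N6 no charge, with double bonds joining N6 to N7 and N7 to N5. The nitro group carries its own pair of formal charges, on its nitrogen and on one oxygen, and its bonds are the same on both sides of the arrow. The other molecule is cyclopropene, a three-membered carbon ring. C4 and C8 are joined by its double bond, each bears one hydrogen, and both are bonded to the one unlabelled methylene carbon. The ends of the azide chain pair with the two alkene carbons: N6-C4 forms and N5-C8 forms, two new bonds. N7 gains no new partner. C4-C8 drops to a single bond, and N6-N7 drops to a single bond. N5 and N7 are drawn with a double bond on both sides of the arrow. The product holds a new ring of N6, N7, N5, C8 and C4, fused to the three-membered carbon ring along C4-C8, and the formal charges of the azide chain are gone. N6 now bears the aryl group, N7 and C4, while C4 and C8 each keep one hydrogen and are drawn as stereocentres. B3LYP-D3(BJ)/def2-SVP for energies, geometries and harmonic frequencies alike, ideal gases at 298.15 K and 1 atm each; in this class two molecules meet at the saddle point, and barriers count from the separated molecules. A Gibbs free energy of activation adds to the electronic barrier the changes in zero-point energy, thermal enthalpy and, times minus the temperature, entropy. The barrier goes from 8.7 kcal/mol in electronic energy to 20.6 kcal/mol in free energy: by +11.9 kcal/mol. Two molecules become one unit at the saddle point, so free motion turns into vibration: the entropy term alone comes to +11.6 kcal/mol. Over 470 counted reactions of the class: a median of +13.9 kcal/mol, +12.9 kcal/mol to +15.1 kcal/mol for four in five; here it lies under that range. What to try on a further reaction of the class: add 13.9 kcal/mol, allow a margin of 1.2 kcal/mol; at least four cases in five stayed inside that. This reaction's own sum, 22.6 kcal/mol, misses the computed 20.6 kcal/mol by 2.0 kcal/mol: outside the margin.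

How often such an estimate holds was counted on some computed cases of the class; for further cases it may hold less often.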